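`[H]/N=C(/N)[N@@H+:5]([O-:4])[C:7](N)=O`

Both reactants are built around the same core. N5 bears a positive charge, one hydrogen and the oxygen O4, which carries a negative charge. N5 is also joined to C7, the carbon of a carbamoyl group. The fourth group on N5 is the one that varies: carbamimidoyl in `[H]/N=C(/N)[N@@H+]([O-])C(N)=O`, ethyl in `CC[N@@H+]([O-])C(N)=O`.

What must happen can be read off the reaction, drawn here for the carbamimidoyl member: `[H]/N=C(/N)[N@@H+:5]([O-:4])[C:7](N)=O>>[H]/N=C(/N)[NH:5][O:4][C:7](N)=O`. C7 moves from N5 to O4, so C7-O4 forms and N5-C7 breaks. The ethyl member undergoes the same change. The varied group therefore sits directly on an atom that loses a bond in this step.

What should a change of group on N5 do to the barrier? The forecaster reasoned that electron density would build up on N5 as its bond to the migrating carbon gave way. It reasoned that ethyl would do nothing for that density. The forecaster argued that the carbamimidoyl group should spread it into its own conjugated framework. It judged that the pull of the carbamimidoyl carbon should make the cationic nitrogen of the reactant less comfortable. The forecaster expected the carbamimidoyl member to have the lower barrier, and it guessed how wide the gap would be.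

Barriers are counted from the minimum at the reactant end of the path; unless something else is named they are given in electronic energy, in the gas phase, at ωB97M-V/def2-TZVP//B3LYP-D3(BJ)/def2-SVP. The blind forecast that the carbamimidoyl member would have the lower barrier does not hold: the barrier in electronic energy above the minimum at the reactant end of the path at ωB97M-V/def2-TZVP//B3LYP-D3(BJ)/def2-SVP in the gas phase for the ethyl member, 18.8 kcal/mol, is lower than that for the carbamimidoyl member, 21.4 kcal/mol. As for the margin, the blind forecast of 4.0 kcal/mol for the gap by which the carbamimidoyl member would lie below the other, both barriers taken in electronic energy above the minimum at the reactant end of the path at ωB97M-V/def2-TZVP//B3LYP-D3(BJ)/def2-SVP in the gas phase, came out 6.6 kcal/mol too large. With ethyl on N5 in place of the carbamimidoyl group, the barrier in electronic energy above the minimum at the reactant end of the path at ωB97M-V/def2-TZVP//B3LYP-D3(BJ)/def2-SVP in the gas phase of the ethyl member lies 2.6 kcal/mol below that of the carbamimidoyl member.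

What differs at the transition state? The varied group stands on N5. The next bond to ask about is N5-C7. Bond orders are Wiberg bond orders in the IAO basis, at B3LYP-D3(BJ)/def2-SVP. The share of its change in bond order that N5-C7 has made at the transition state of the carbamimidoyl member, 26%, is larger than that at the transition state of the ethyl member, 12%.

How far has C7-O4 come? The share of its change in bond order that C7-O4 has made at the transition state of the carbamimidoyl member, 38%, and that at the transition state of the ethyl member, 42%, are about the same. Within the ethyl member, C7-O4 is further along than N5-C7 at the transition state of the ethyl member.

How far has each step come as a whole? The two forming and breaking bonds have made 32% of their change in bond order on average at the transition state of the carbamimidoyl member, and the two forming and breaking bonds have made 27% of their change in bond order on average at the transition state of the ethyl member. The transition state is early in both members.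

How evenly do the two bonds change? The synchronicity at the transition state of the ethyl member, 0.45, is smaller than that at the transition state of the carbamimidoyl member, 0.82.

Where does each path end? Each ends at an uncharged product, `[H]/N=C(/N)[NH:5][O:4][C:7](N)=O` for the carbamimidoyl member and `CC[NH:5][O:4][C:7](N)=O` for the ethyl member, with C7 now on O4. The reaction energy in electronic energy between the minima at the two ends of the path at ωB97M-V/def2-TZVP//B3LYP-D3(BJ)/def2-SVP in the gas phase for the carbamimidoyl member, -24.0 kcal/mol, is lower than that for the ethyl member, -22.2 kcal/mol.

How does the share of change in N5-C7 go with the barrier in this pair?

In this pair the lower barrier in electronic energy above the minimum at the reactant end of the path at ωB97M-V/def2-TZVP//B3LYP-D3(BJ)/def2-SVP in the gas phase goes with the smaller share of its change in bond order that N5-C7 has made at the transition state.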